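In the step `CC[n:6]1[n:7][c:2](-c2ccc([N+](=O)[O-])cc2)[o:9][c:5]1=O>>CC[N-:6][N+:7]#[C:2]c1ccc([N+](=O)[O-])cc1.O=[C:5]=[O:9]`, which bonds between the labelled atoms have to be made and broken, and what does each side hold?

The step drawn here, read from left to right, is a loss of carbon dioxide from a 1,3,4-oxadiazol-2(3H)-one to a nitrile imine.

C2-O9 and N6-C5 have to be broken, and the drawing joins no two atoms that were unbonded on the left. What is made lies in bonds already present. C2-N7, drawn double in the ring, rises to a triple bond. C5-O9, drawn single in the ring, rises to a double bond.

The reactant is one molecule built on a five-membered ring of C2, O9, C5, N6 and N7, with no formal charge on any of these ring atoms. C5 bears the carbonyl oxygen, N6 bears an ethyl group, and C2 bears a para-nitrophenyl group. Breaking the two ring bonds divides the ring into two fragments, and the product side holds two separate molecules. One fragment is C5 with O9 and the carbonyl oxygen: this is the carbon dioxide, in which C5 is doubly bonded to each oxygen and has two neighbours in place of three. The other fragment is the open chain of C2, N7 and N6, which is the nitrile imine. C2 also has two neighbours in place of three, and so does N6. This chain carries a formal positive charge on N7 and a formal negative charge on N6.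

Throughout this class one molecule becomes two; everything here is at B3LYP-D3(BJ)/def2-SVP in the gas phase, the geometries and harmonic frequencies too; for both reaction energies the reactant side's energy is taken off the product side's: a difference between the separate, relaxed molecules of the two sides; 298.15 K, every species an ideal gas at 1 atm.

A correction of -17.0 kcal/mol leads from this step's reaction energy of 49.2 kcal/mol in electronic energy to 32.2 kcal/mol in free energy.

The entropy term alone comes to -14.3 kcal/mol: two molecules move and turn freely where one did, and what was vibration is now free motion; zero-point energy and thermal enthalpy make up the other -2.7 kcal/mol of the correction.

Over 8,144 computed steps of every class in which one molecule becomes two (up to 24 non-hydrogen atoms), the corrections centre on a median of -15.1 kcal/mol, with four in five between -17.1 kcal/mol and -13.3 kcal/mol; for a similar step of a class not counted here: take 15.1 kcal/mol off its electronic reaction energy; margin 2.0 kcal/mol. The margin is too narrow for some kinds of splitting, though, which take off about 18 kcal/mol.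

In this one class 111 steps are counted: median correction -16.4 kcal/mol, four fifths of them between -16.9 kcal/mol and -15.7 kcal/mol; this step's own correction lies under that range.

To estimate the reaction energy in free energy of a further step of this class, take 16.4 kcal/mol off its electronic reaction energy and allow 0.7 kcal/mol (how far that range reaches from its median); a margin here is on the correction alone, not on the reaction energy's own accuracy.

This step by the coarser rule: 34.1 kcal/mol, against 32.2 kcal/mol from the calculation, a gap of 1.9 kcal/mol, inside that rule's margin of 2.0 kcal/mol.

By the class's rule the estimate is 49.2 kcal/mol less 16.4 kcal/mol, or 32.8 kcal/mol: a gap of 0.6 kcal/mol to the computed 32.2 kcal/mol, inside that rule's margin of 0.7 kcal/mol; here the class's rule comes nearer; a step beyond the end of the class's range that lies nearer the median can still lie inside the class's margin, which is that range's longer side.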